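`C1COC([C:9]#[N+:4][S-:7])O1.C[C:1](C)=[N:8]CC#N`

On the left stand two small molecules. In the first, C9 carries a ring and is drawn triple-bonded to N4, which bears a formal positive charge. N4 is bonded to S7, which bears a formal negative charge. The ring is joined to C9 through the carbon that sits between the ring's two oxygen atoms. That ring has five members, three carbons and two oxygens. In the second molecule, C1 carries two methyl groups and is drawn double-bonded to N8. N8 carries a methylene group, and that methylene group carries a cyano group.

The reaction as drawn is `C1COC([C:9]#[N+:4][S-:7])O1.C[C:1](C)=[N:8]CC#N>>C[C:1]1(C)[C:9](C2OCCO2)=[N:4][S:7][N:8]1CC#N`.

Reading across the arrow, two bonds form, C9-C1 and S7-N8. C9-N4 is drawn triple on the left and double on the right, and C1-N8 drops to a single bond. Going round the new ring, the chain runs C1, C9, N4, S7, N8 and back to C1. The product therefore holds a second five-membered ring beside the one that came in with the first molecule. The two methyl groups stay on C1, the cyano group and its methylene stay on N8, and the oxygen ring stays on C9.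

The step drawn here, read from left to right, is a 1,3-dipolar cycloaddition of a nitrile sulfide to an imine. This way round is one of two ways in which these two partners could add; calculation alone does not settle which way such partners take in an experiment.

From here on, unless something else is named, barriers are counted from the complex of the two partners and given in electronic energy, in the gas phase, at B3LYP-D3(BJ)/def2-SVP; bond orders are Wiberg bond orders in the IAO basis. How far do C9 and C1 stand apart, and S7 and N8, at a point on the climb? The point at 25% of the stretch of the path in which the bonds change has an electronic energy at B3LYP-D3(BJ)/def2-SVP in the gas phase of 17.7 kcal/mol above the complex of the two partners, with 2.32 Å for C9-C1 (bond order 0.17), 2.65 Å for S7-N8 (0.14).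

Where does the transition state lie? The transition state comes at 41% of the stretch of the path in which the bonds change.

How high does the path climb to reach it? The step carries a barrier of 20.4 kcal/mol above the complex of the two partners, in electronic energy at B3LYP-D3(BJ)/def2-SVP in the gas phase. Beside it stands a barrier of 24.4 kcal/mol above the complex of the two partners, in electronic energy at ωB97M-V/def2-TZVP//B3LYP-D3(BJ)/def2-SVP in the gas phase.

Is that transition state early or late? Early or late is judged here by the bond orders: on average the two forming bonds have come 36% of their way at the transition state (early under 40%, late over 60%), which makes it early; the place on the way, in per cent of the stretch, is a second measure. Along the path the bonds change in one stage.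

What do C9-C1 and S7-N8 look like on the descent from the transition state? The point at 97% of the stretch of the path in which the bonds change has an electronic energy at B3LYP-D3(BJ)/def2-SVP in the gas phase of 9.4 kcal/mol below the complex of the two partners, with 1.57 Å for C9-C1 (bond order 0.93), 1.99 Å for S7-N8 (0.83). At 97% of that stretch the path is not yet at its end: the energy there lies 9.2 kcal/mol above the minimum at the product end of the path. The step has a reaction energy that comes to -18.6 kcal/mol between the minima at the two ends of the path, in electronic energy at B3LYP-D3(BJ)/def2-SVP in the gas phase. B3LYP-D3(BJ)/def2-SVP puts this step's reaction energy too high: on the same geometries ωB97M-V/def2-TZVP gives -29.2 kcal/mol.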